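Question: how high is the barrier for the addition of `CC(=O)C=[N+]=[N-]` to `C/C=C/OC`, and what does that figure depend on?

Read the structures as drawn. In `CC(=O)[CH:9]=[N+:4]=[N-:1]` the carbon C9 bears an acetyl group and is joined to N4, which is joined to the terminal N1. In `CO/[CH:2]=[CH:5]/C` the carbon C2 bears a methoxy group and C5 a methyl group. C9-C5 forms and N1-C2 forms, so a ring of five atoms closes, giving `CO[C@H:2]1[N:1]=[N:4][C@H:9](C(C)=O)[C@@H:5]1C`.

The forecaster reasoned that the acetyl group pulls density out of the diazo unit while the methoxy group was thought to push density into the double bond. It reasoned that the filled orbital of the alkene and the empty orbital of the diazo unit would interact most strongly. The forecaster judged that this way of joining the ends would give up part of that orbital interaction, and it expected the methyl group on the alkene to add a cost. For the reaction energy, the forecaster argued that trading two pi bonds for two sigma bonds should release much energy, and it thought that losing the conjugation of the acetyl group would trim the gain.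

First the convention: unless something else is named, an energy here is an electronic energy at ωB97M-V/def2-TZVP on geometries from B3LYP-D3(BJ)/def2-SVP in the gas phase, and a barrier is counted from the separated molecules. The calculation gives a barrier of 23.1 kcal/mol in electronic energy above the separated molecules at ωB97M-V/def2-TZVP//B3LYP-D3(BJ)/def2-SVP in the gas phase. The blind forecast of 19.0 kcal/mol for the barrier in electronic energy above the separated molecules at ωB97M-V/def2-TZVP//B3LYP-D3(BJ)/def2-SVP in the gas phase lies 4.1 kcal/mol under the calculated value. For the product side, the same treatment yields a reaction energy in electronic energy between the separate, relaxed molecules of the two sides at ωB97M-V/def2-TZVP//B3LYP-D3(BJ)/def2-SVP in the gas phase that comes to -29.8 kcal/mol. On the energy of reaction, the blind forecast of -36.0 kcal/mol for the reaction energy in electronic energy between the separate, relaxed molecules of the two sides at ωB97M-V/def2-TZVP//B3LYP-D3(BJ)/def2-SVP in the gas phase lies 6.2 kcal/mol under the calculated value.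

Now the kind of energy. Zero-point energy is the vibrational energy that a molecule keeps even in its lowest vibrational state. With it included, the saddle point shows a barrier of 23.9 kcal/mol in electronic energy with zero-point energy above the separated molecules at ωB97M-V/def2-TZVP//B3LYP-D3(BJ)/def2-SVP in the gas phase. The next kind is a barrier of 23.5 kcal/mol in enthalpy above the separated molecules at ωB97M-V/def2-TZVP//B3LYP-D3(BJ)/def2-SVP in the gas phase. Then comes a barrier of 36.4 kcal/mol in free energy (harmonic, 1 atm) above the separated molecules at ωB97M-V/def2-TZVP//B3LYP-D3(BJ)/def2-SVP in the gas phase. Treating the low modes differently leads to a barrier of 37.1 kcal/mol in free energy (low modes after Grimme, 1 atm) above the separated molecules at ωB97M-V/def2-TZVP//B3LYP-D3(BJ)/def2-SVP in the gas phase. With the other standard state one finds a barrier of 34.5 kcal/mol in free energy (harmonic, 1 M) above the separated molecules at ωB97M-V/def2-TZVP//B3LYP-D3(BJ)/def2-SVP in the gas phase.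

Finally the level of theory: on the geometries optimised at B3LYP-D3(BJ)/def2-SVP, the saddle point's and those of the minima on both sides, the barrier in electronic energy above the separated molecules in the gas phase comes to 19.0 kcal/mol at B3LYP-D3(BJ)/def2-SVP, 21.6 kcal/mol at B3LYP-D3(BJ)/def2-TZVP, 20.9 kcal/mol at PBE0-D3(BJ)/def2-TZVP, 22.5 kcal/mol at ωB97X-D/6-311+G(d,p) and 23.1 kcal/mol at ωB97M-V/def2-TZVP.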